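The bonds to be made in `C=C/[CH:9]=[N+:5](/C)[O-:2].C1CC1[C:6]#[CH:1]>>C=C[C@@H:9]1[N:5](C)[O:2][CH:1]=[C:6]1C1CC1` are C9-C6 and O2-C1, both new bonds between the two molecules. C9-N5 drops to a single bond, and C6-C1, drawn triple in the starting molecule, drops to a double bond. The drawn product holds a ring of five atoms, C9, N5, O2, C1 and C6, with the vinyl group on C9, the cyclopropyl group on C6 and the methyl group on N5.

As drawn, from left to right, this step is a 1,3-dipolar cycloaddition of a nitrone to an alkyne.

The saddle point, where the reacting atoms form a ring of five atoms, and the minima on both sides were optimised at B3LYP-D3(BJ)/def2-SVP. Every other level named here is a single point on those geometries. How high is the barrier, and what is the reaction energy, at the level of the geometry itself? The level is B3LYP-D3(BJ)/def2-SVP in the gas phase, the energies are given in electronic energy and a barrier is counted from the separated molecules, unless something else is named. The step has a 12.1 kcal/mol barrier at B3LYP-D3(BJ)/def2-SVP in the gas phase, in electronic energy, above the separated molecules. For the two sides, the calculation finds a reaction energy of -41.5 kcal/mol at B3LYP-D3(BJ)/def2-SVP in the gas phase, in electronic energy, between the separate, relaxed molecules of the two sides.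

What does B3LYP/6-31G(d) give for this saddle point and these minima? The step now has a 19.2 kcal/mol barrier at B3LYP/6-31G(d)//B3LYP-D3(BJ)/def2-SVP in the gas phase, in electronic energy, above the separated molecules. Its two sides stand apart by a reaction energy of -35.8 kcal/mol at B3LYP/6-31G(d)//B3LYP-D3(BJ)/def2-SVP in the gas phase, in electronic energy, between the separate, relaxed molecules of the two sides. With B3LYP-D3(BJ)/def2-SVP as the reference, B3LYP/6-31G(d)//B3LYP-D3(BJ)/def2-SVP gives a barrier, counted from the separated molecules, that is 7.1 kcal/mol higher, in electronic energy in the gas phase.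

What is the answer from PBE0-D3(BJ)/def2-TZVP? Here the computed step shows a 14.7 kcal/mol barrier at PBE0-D3(BJ)/def2-TZVP//B3LYP-D3(BJ)/def2-SVP in the gas phase, in electronic energy, above the separated molecules. Beside that barrier stands a reaction energy of -43.2 kcal/mol at PBE0-D3(BJ)/def2-TZVP//B3LYP-D3(BJ)/def2-SVP in the gas phase, in electronic energy, between the separate, relaxed molecules of the two sides. With B3LYP-D3(BJ)/def2-SVP as the reference, PBE0-D3(BJ)/def2-TZVP//B3LYP-D3(BJ)/def2-SVP gives a barrier, counted from the separated molecules, that is 2.6 kcal/mol higher, in electronic energy in the gas phase.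

And what does M06-2X/6-311+G(d,p) give? The step comes out with a 16.1 kcal/mol barrier at M06-2X/6-311+G(d,p)//B3LYP-D3(BJ)/def2-SVP in the gas phase, in electronic energy, above the separated molecules. For the two sides, this single point has a reaction energy of -42.1 kcal/mol at M06-2X/6-311+G(d,p)//B3LYP-D3(BJ)/def2-SVP in the gas phase, in electronic energy, between the separate, relaxed molecules of the two sides. With B3LYP-D3(BJ)/def2-SVP as the reference, M06-2X/6-311+G(d,p)//B3LYP-D3(BJ)/def2-SVP gives a barrier, counted from the separated molecules, that is 4.0 kcal/mol higher, in electronic energy in the gas phase.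

Two levels remain. What does ωB97X-D/6-311+G(d,p) give? The computed step has a 17.6 kcal/mol barrier at ωB97X-D/6-311+G(d,p)//B3LYP-D3(BJ)/def2-SVP in the gas phase, in electronic energy, above the separated molecules. The two sides come out with a reaction energy of -42.0 kcal/mol at ωB97X-D/6-311+G(d,p)//B3LYP-D3(BJ)/def2-SVP in the gas phase, in electronic energy, between the separate, relaxed molecules of the two sides. With B3LYP-D3(BJ)/def2-SVP as the reference, ωB97X-D/6-311+G(d,p)//B3LYP-D3(BJ)/def2-SVP gives a barrier, counted from the separated molecules, that is 5.5 kcal/mol higher, in electronic energy in the gas phase.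

The last question goes to ωB97M-V/def2-TZVP: what does it give for the same step? This single point yields a 16.0 kcal/mol barrier at ωB97M-V/def2-TZVP//B3LYP-D3(BJ)/def2-SVP in the gas phase, in electronic energy, above the separated molecules. With it comes a reaction energy of -44.1 kcal/mol at ωB97M-V/def2-TZVP//B3LYP-D3(BJ)/def2-SVP in the gas phase, in electronic energy, between the separate, relaxed molecules of the two sides. With B3LYP-D3(BJ)/def2-SVP as the reference, ωB97M-V/def2-TZVP//B3LYP-D3(BJ)/def2-SVP gives a barrier, counted from the separated molecules, that is 3.9 kcal/mol higher, in electronic energy in the gas phase.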